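`[H]/N=[CH:5]/[NH2:2].N[CH:1]=[CH2:3]`

The two reactions differ in a single group: the alkene partner carries an amino group on C1 in `[CH2:3]=[CH:1]N` and a hydroxy group on C1 in `C=CO`, while the amidine partner `[H]/N=C/N` is common to both. The labelled equation for the amino member is `[H]/N=[CH:5]/[NH2:2].N[CH:1]=[CH2:3]>>[H]/N=[CH:5]/[CH2:3][CH:1](N)[NH2:2]`. Read off the drawn structures, two bonds form, C5-C3 and N2-C1, and the bond N2-C5 breaks, so the amino group of the amidine is handed to C1 while C5 becomes attached to C3. The reacting atoms C1, C3, C5 and N2 make a ring of four atoms at the saddle point. The varied group therefore sits directly on an atom that receives a new bond, and one position away from C3. What does the exchange do to the barrier? How does each changing bond look at the two saddle points, and where does the charge sit?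

For the energies, the level is B3LYP-D3/TZVP in the gas phase and the energies are given in electronic energy, unless something else is named; a barrier is counted from the separate reactants, each as the data set optimised it on its own. The energies are the RGD1 data set's own, at B3LYP-D3/TZVP; the set assigned each saddle point to its reaction with a trained classifier and reports no path followed from any of them at a DFT level; bond orders and charges are ours, at B3LYP-D3(BJ)/def2-SVP on the data set's geometries. The calculation gives the following effect of the exchange: going from the amino member to the hydroxy member raises the barrier in electronic energy at B3LYP-D3/TZVP in the gas phase (above the separate reactants, each as the data set optimised it on its own) by 1.2 kcal/mol, from 52.3 kcal/mol to 53.5 kcal/mol.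

The varied group stands on C1. The bond to ask about next is the one that C1 receives from N2, and the calculation finds that N2-C1 at the transition state of the amino member, 1.96 Å, is longer than C1-N2 at the transition state of the hydroxy member, 1.92 Å. The neighbouring atom C3 takes the carbon-carbon bond, where C5-C3 at the transition state of the amino member, 1.66 Å, is shorter than C3-C5 at the transition state of the hydroxy member, 1.82 Å. For the bond that breaks, N2-C5 at the transition state of the amino member, 1.54 Å, and C5-N2 at the transition state of the hydroxy member, 1.51 Å, are about the same.

How far has each bond changed within one saddle point? Here by bond order is meant the Wiberg bond order in the IAO basis, by charge the IAO charge, at B3LYP-D3(BJ)/def2-SVP on the data set's geometries. In the amino member, at the transition state of the amino member, N2-C1 is less advanced than C5-C3, and at the transition state of the amino member, N2-C1 is further along than N2-C5. In the hydroxy member, C3-C5 is further along than C1-N2 at the transition state of the hydroxy member, and at the transition state of the hydroxy member, C1-N2 is further along than C5-N2. On the position of the saddle point between the two sides, the transition state is central in both members. For the product side the calculation finds that the reaction energy in electronic energy at B3LYP-D3/TZVP in the gas phase (between the molecules of the two sides, each as the data set optimised it on its own) for the amino member, -8.3 kcal/mol, is higher than that for the hydroxy member, -16.4 kcal/mol.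

The charges on the four ring atoms come next. On the substituted carbon, the charge on C1 at the transition state of the hydroxy member, 0.20 e, is more positive than that at the transition state of the amino member, 0.10 e. On the nitrogen that changes partner, the charge on N2 at the transition state of the amino member, -0.44 e, is more negative than that at the transition state of the hydroxy member, -0.41 e, and on the amidine carbon, the charge on C5 at the transition state of the amino member, 0.14 e, and that at the transition state of the hydroxy member, 0.14 e, are about the same. On the methylene carbon, the charge on C3 at the transition state of the hydroxy member, -0.42 e, is more negative than that at the transition state of the amino member, -0.34 e. Which charge on C3 goes with which barrier in this pair? In this pair the lower barrier in electronic energy at B3LYP-D3/TZVP in the gas phase goes with the less negative charge on C3 at the transition state.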